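In `C[CH:1]=[CH2:2].N[NH:9][CH:4]=O>>C[CH:1]([CH2:2][CH:4]=O)[NH:9]N`, a methyl group sits on C1 of the alkene and C2 is a methylene end; in the other molecule N9 carries an amino group and one hydrogen, and C4 is a formyl carbon, doubly bonded to oxygen and bearing one hydrogen. The bonds that change in this step: a carbon-carbon bond forms, a carbon-nitrogen bond forms, a carbon-nitrogen bond breaks and a carbon-carbon double bond becomes a single bond; the members of its class, steps that start from two molecules, drawn from a public data set and recomputed here, share this pattern. Of a structure only the changing bonds, and which of them have an atom in common, decide on membership; 10 non-hydrogen atoms is the largest member's size. Propene, `[CH2:2]=[CH:1]C`, has three carbons, and its one double bond is C1-C2, with C1 the substituted end. The second molecule, `N[NH:9][CH:4]=O`, is formylhydrazine: a nitrogen-nitrogen single bond joins the terminal amino group to N9, and the single bond N9-C4 ties N9 to the formyl carbon. N9-C4 breaks in this step. C2-C4 forms, joining the formyl carbon to the methylene end of the alkene; C1-N9 forms at the substituted end, and C1-C2 drops to a single bond. At the saddle point the reacting atoms C1, C2, C4 and N9 form a ring of four atoms. In the product, `C[CH:1]([CH2:2][CH:4]=O)[NH:9]N`, C1 bears the hydrazinyl group through N9, and C2 is a methylene carbon carrying the aldehyde group of C4. Both barriers count from the separated molecules, at B3LYP-D3(BJ)/def2-SVP, with geometries and harmonic frequencies of that level, as ideal gases at 298.15 K and 1 atm each; in this class two molecules meet at the saddle point. To the electronic barrier are added the changes in zero-point energy and thermal enthalpy and the entropy term, which is minus the temperature times the change in entropy. For this step the calculation gives 48.5 kcal/mol in electronic energy and 62.6 kcal/mol in free energy: its correction is +14.1 kcal/mol. By itself the entropy term is +13.9 kcal/mol: two molecules that moved freely are one unit at the saddle point, and that motion is now vibration. Over 210 counted steps of the class: a median correction of +14.1 kcal/mol, +12.6 kcal/mol to +15.5 kcal/mol for four in five; this step's correction lies inside that range. With only the electronic barrier of a further step in hand: add 14.1 kcal/mol, keep 1.5 kcal/mol as margin; at least four of five counted steps lay inside. On this step the rule predicts 62.6 kcal/mol, the calculation finds 62.6 kcal/mol, 0.0 kcal/mol away, inside the margin.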